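In `COC(=O)[C:2]1=[CH:7][C@H:5]2[C@@](C)([N+](=O)[O-])C[C@@H:8]1[O:4][C:3]2=O>>COC(=O)[C:2]1=[CH:8]C[C@](C)([N+](=O)[O-])[CH:5]=[CH:7]1.O=[C:3]=[O:4]`, the two bonds that have to break are C5-C3 and C8-O4. As drawn, from left to right, this step is a retro-Diels-Alder loss of carbon dioxide from the bicyclic adduct of a 2-pyrone and an alkene. The reactant is a bicyclic lactone whose bridgehead carbons, C5 and C8, are joined by three bridges of two atoms each. In the alkene bridge, C7 is attached to C5 and C2 to C8. In the lactone bridge, C3 is attached to C5 and O4 to C8. The third bridge is saturated: a carbon bearing a methyl group and a nitro group is attached to C5, and a ring methylene is attached to C8. C3 also carries the carbonyl oxygen, C2 carries the methyl ester group, and C5, C7 and C8 bear one hydrogen each. C5 and C8 are stereocentres as drawn in the reactant and alkene carbons in the product. The product side holds two molecules. One is carbon dioxide, in which C3 is bonded to O4 and to the carbonyl oxygen of the lactone. The other is a cyclohexadiene with a ring of six carbon atoms. No bond appears between atoms that were unbonded in the reactant. C5-C7 rises to a double bond, C2-C8 rises to a double bond, and C7-C2 drops to a single bond. The two ring double bonds of the product are conjugated through that single bond, with the ester group on C2. O4-C3 rises to a double bond. A reaction energy is the difference between the separate, relaxed molecules of the two sides; the two levels differ in how the energy is computed, not in the structures: the geometries are those of B3LYP-D3(BJ)/def2-SVP; the energies are electronic, in the gas phase. For this step the calculation gives a reaction energy of -3.4 kcal/mol at B3LYP-D3(BJ)/def2-SVP and of -10.1 kcal/mol at B3LYP-D3(BJ)/def2-TZVP: the reaction energy shifts by -6.7 kcal/mol. Over 384 counted steps of this class, the shift has a median of -6.7 kcal/mol, eight of ten from -7.5 kcal/mol to -6.2 kcal/mol; among those counted, this step lies inside that span. With a further step of this class in hand, its reaction energy at B3LYP-D3(BJ)/def2-SVP less 6.7 kcal/mol stands for the one at B3LYP-D3(BJ)/def2-TZVP; 0.8 kcal/mol is the margin, as far as that span reaches from the median; that margin is on the change of level alone. Worked on this step, -3.4 kcal/mol less 6.7 kcal/mol makes -10.1 kcal/mol: the value at B3LYP-D3(BJ)/def2-TZVP, to the tenth.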